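`FC(F)(F)c1cccc(-[n:1]2[n:4][n:2][c:5](C(F)(F)F)[n:3]2)c1`

Which groups sit on the ring? The left-hand molecule holds a ring of five atoms, four nitrogens and one carbon. N1 carries an aryl ring with a trifluoromethyl group in the meta position, and C5 carries a second trifluoromethyl group. N3 stands between these two substituted atoms, while N4 and N2 form the other link between them.

What does the step do to this ring? It is drawn as `FC(F)(F)c1cccc(-[n:1]2[n:4][n:2][c:5](C(F)(F)F)[n:3]2)c1>>FC(F)(F)c1cccc([N-:1][N+:3]#[C:5]C(F)(F)F)c1.[N:4]#[N:2]`. The step drawn here, read from left to right, is a loss of dinitrogen from a 2,5-disubstituted tetrazole to a nitrile imine. In the drawing, C5-N2 and N1-N4 break. N4 and N2 leave as `N#N`, and N3 stays bonded to N1 and C5 in the open chain `FC(F)(F)C#[N+][N-]c1cccc(C(F)(F)F)c1`.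

Where do the structures of the path come from? The saddle point and the minima on both sides were optimised at B3LYP-D3(BJ)/def2-SVP, and every other level here is a single point on those geometries. Two questions stand open: how high is the barrier, and how far does its number differ from level to level? Energies are given in electronic energy at B3LYP-D3(BJ)/def2-SVP in the gas phase, unless something else is named, and a barrier is counted from the reactant at its lowest located minimum.

What does the dispersion term do to the barrier? At B3LYP-D3(BJ)/def2-SVP, in electronic energy, the D3(BJ) dispersion term moves the barrier, counted from the reactant at its lowest located minimum, by 0.2 kcal/mol, which counts as about the same.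

What comes with a change of basis set alone? In electronic energy in the gas phase, the change from B3LYP-D3(BJ)/def2-SVP to B3LYP-D3(BJ)/def2-TZVP//B3LYP-D3(BJ)/def2-SVP lowers the barrier, counted from the reactant at its lowest located minimum, by 3.4 kcal/mol.

And with a change to another functional, each with its own basis set? In electronic energy in the gas phase, the change from B3LYP-D3(BJ)/def2-SVP to M06-2X/6-311+G(d,p)//B3LYP-D3(BJ)/def2-SVP raises the barrier, counted from the reactant at its lowest located minimum, by 6.8 kcal/mol. The remaining level is the next to ask about: in electronic energy in the gas phase, the change from B3LYP-D3(BJ)/def2-SVP to ωB97M-V/def2-TZVP//B3LYP-D3(BJ)/def2-SVP raises the barrier, counted from the reactant at its lowest located minimum, by 8.3 kcal/mol.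

With the shifts told, what are the barriers themselves? The barrier in electronic energy above the reactant at its lowest located minimum in the gas phase, always with the saddle point and the minima on both sides as optimised at B3LYP-D3(BJ)/def2-SVP, comes to 39.2 kcal/mol at B3LYP-D3(BJ)/def2-SVP, 39.0 kcal/mol at B3LYP/def2-SVP, 35.8 kcal/mol at B3LYP-D3(BJ)/def2-TZVP, 46.1 kcal/mol at M06-2X/6-311+G(d,p) and 47.5 kcal/mol at ωB97M-V/def2-TZVP.

Where do the separated products lie relative to the reactant? The account opens with a reaction energy of 20.7 kcal/mol in electronic energy between the separate, relaxed molecules of the two sides at B3LYP-D3(BJ)/def2-SVP in the gas phase, and beside it stands a reaction energy of 17.3 kcal/mol in electronic energy between the separate, relaxed molecules of the two sides at B3LYP/def2-SVP//B3LYP-D3(BJ)/def2-SVP in the gas phase. The change of basis set brings a reaction energy of 13.6 kcal/mol in electronic energy between the separate, relaxed molecules of the two sides at B3LYP-D3(BJ)/def2-TZVP//B3LYP-D3(BJ)/def2-SVP in the gas phase. The two remaining entries are a reaction energy of 20.3 kcal/mol in electronic energy between the separate, relaxed molecules of the two sides at M06-2X/6-311+G(d,p)//B3LYP-D3(BJ)/def2-SVP in the gas phase and a reaction energy of 22.0 kcal/mol in electronic energy between the separate, relaxed molecules of the two sides at ωB97M-V/def2-TZVP//B3LYP-D3(BJ)/def2-SVP in the gas phase.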